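`Br[C:6]([CH:4]=[CH2:3])=[CH2:9].O=C1OC[CH:8]=[CH:5]1`

On seeing the two structures, the forecaster thought of a cycloaddition. A four-carbon diene with a bromine on an inner carbon meets the ring double bond of an unsaturated lactone. The drawn structures say which bonds are at stake. C3-C8 forms and C9-C5 forms, closing a new six-membered carbocycle fused to the five-membered lactone ring. C4-C6 rises to a double bond, and C3-C4, C6-C9 and C8-C5 drop to single bonds. The bromine stays on C6, next to C9, and the lactone carbonyl is attached to C5.

The forecaster reasoned that C8 should be the more readily attacked end of the lactone double bond, since it lies one carbon further from the carbonyl than C5. The forecaster argued that the bromine on C6 should leave the neighbouring terminus C9 somewhat less nucleophilic than C3, a premise that is probably mistaken, since π donation from bromine tends to make C9 the more nucleophilic end. On that premise the forecaster concluded that both effects would point the same way, so that C3-C8 was expected to be the tighter of the two contacts at the saddle point. Both distances were expected to stand above a finished single bond, so the forecaster pictured a transition state near the reactant side. For the barrier, the forecaster judged the lactone a moderate dienophile and the bromodiene an ordinary diene with a slight deactivation. It reasoned that joining two molecules into one would cost entropy, which should add to the free energy of activation.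

Now to the calculation, with names settled beforehand: partner A is `[CH2:3]=[CH:4][C:6](=[CH2:9])Br`, which bears C3, C4, C6 and C9, and partner B is `O=C1[CH:5]=[CH:8]CO1`, which bears C5 and C8. The reacting atoms form a ring of six atoms at the endo transition state, and the path has a single stage. The optimised saddle point has C3-C8 measuring 2.19 Å at the transition state. On that contact, the forecast of 2.18 Å for C3-C8 is 0.01 Å shorter than the calculated value and counts as a hit. The other new bond appears as C9-C5 measuring 2.31 Å. The forecast of 2.38 Å for C9-C5 is 0.07 Å longer than the calculated value and counts as a hit. Both bonds end alike, with C3-C8 measuring 1.54 Å at the product end of the path and C9-C5 measuring 1.54 Å.

How far has the bonding come at that geometry? A word on terms: by bond order is meant the Wiberg bond order in the IAO basis, by charge the IAO charge. In these terms C3-C8 has covered 38% of the way to its product bond order at the transition state, and C9-C5 has covered 31% of the way to its product bond order. The calculation also finds that on average the two forming bonds stand at 34% of their change in bond order. Where the saddle point lies along the path: the blind forecast that the transition state would be early holds: the transition state is early.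

The energies come next, and their convention needs stating: the level is B3LYP-D3(BJ)/def2-SVP in the gas phase and the energies are given in free energy (harmonic, 1 atm), unless something else is named; a barrier is counted from the separated molecules. What passes between the two molecules can be read from the orbitals and the charge. In the orbital energies, the gap from the HOMO of partner A to the LUMO of partner B, 5.2 eV, is smaller than the gap from the HOMO of partner B to the LUMO of partner A, 6.3 eV. Alongside this, partner A has given up 0.07 e of charge at the transition state.

Bending the two molecules into their shapes at the saddle point has a price, and the electronic distortion energy of partner B at B3LYP-D3(BJ)/def2-SVP in the gas phase, 10.4 kcal/mol, is smaller than that of partner A, 19.2 kcal/mol. Set against that cost is an electronic interaction energy of -15.7 kcal/mol between the two distorted partners at the transition state at B3LYP-D3(BJ)/def2-SVP in the gas phase. The climb appears as a 13.8 kcal/mol barrier in electronic energy above the separated molecules at B3LYP-D3(BJ)/def2-SVP in the gas phase. The ring closure as a whole comes with a reaction energy of -25.9 kcal/mol in free energy (harmonic, 1 atm) between the separate, relaxed molecules of the two sides at B3LYP-D3(BJ)/def2-SVP in the gas phase. The quantity that a chemist planning this reaction asks about is a 28.8 kcal/mol barrier in free energy (harmonic, 1 atm) above the separated molecules at B3LYP-D3(BJ)/def2-SVP in the gas phase. Against this value, the blind forecast of 28.0 kcal/mol for the barrier in free energy (harmonic, 1 atm) above the separated molecules at B3LYP-D3(BJ)/def2-SVP in the gas phase lies 0.8 kcal/mol under the calculated value and counts as a hit. On the same geometries the more reliable ωB97M-V/def2-TZVP gives this step an electronic barrier of 20.8 kcal/mol.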